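`CS(=O)(=O)[C:1]([CH:6]=[CH2:9])=[CH2:3].Clc1ccccc1[CH:5]=[O:4]`

One group changes and nothing else: the group on C5 is 2-chlorophenyl in one reaction and 3,5-difluorophenyl in the other. I write both down. The first is `CS(=O)(=O)[C:1]([CH:6]=[CH2:9])=[CH2:3].Clc1ccccc1[CH:5]=[O:4]>>CS(=O)(=O)[C:1]1=[CH:6][CH2:9][C@@H:5](c2ccccc2Cl)[O:4][CH2:3]1`. The second is `CS(=O)(=O)[C:1]([CH:6]=[CH2:9])=[CH2:3].Fc1cc(F)cc([CH:5]=[O:4])c1>>CS(=O)(=O)[C:1]1=[CH:6][CH2:9][C@@H:5](c2cc(F)cc(F)c2)[O:4][CH2:3]1`. The partner is `[CH2:9]=[CH:6][C:1](=[CH2:3])S(C)(=O)=O` in both, with the methylsulfonyl group on C1. Only the aldehyde differs: `O=Cc1ccccc1Cl` in one, `O=Cc1cc(F)cc(F)c1` in the other.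

Now I read the atoms. The carbon chain runs C3, C1, C6, C9, with double bonds at C1-C3 and C9-C6. C5 is the aldehyde carbon and O4 is its oxygen. C9-C5 forms. C3-O4 forms. Two bonds form, and the product has a six-membered ring: C1, C6, C9, C5, O4, C3. C5-O4 drops to a single bond. C9-C6 drops to a single bond. C1-C3 drops to a single bond. C6-C1 rises to a double bond.

Where does the change sit? The aryl group is attached directly to C5. C5 is an atom that gains a bond. O4, which takes the other new bond, is its neighbour. I settle on that placing: the change stands on a reacting atom.

My questions are clear. How high is each barrier? How far has C9-C5 come in each member? How far has C3-O4 come? Where does each step end?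

I take the barrier now. Here the level is ωB97M-V/def2-TZVP//B3LYP-D3(BJ)/def2-SVP in the gas phase, energies are told in electronic energy and a barrier is measured from the separated molecules, save where something else is named. For this swap of aryl groups, going from the 2-chlorophenyl member to the 3,5-difluorophenyl member raises the barrier in electronic energy above the separated molecules at ωB97M-V/def2-TZVP//B3LYP-D3(BJ)/def2-SVP in the gas phase by 1.9 kcal/mol, from 17.8 kcal/mol to 19.7 kcal/mol.

Next, the transition states. In each member the reacting atoms form a ring of six atoms, and the shape is endo. I start at C5, where the group sits, with C9-C5. Then I go to C3-O4, the bond at the neighbouring oxygen. How evenly do the pair move? Bond orders are Wiberg bond orders in the IAO basis, at B3LYP-D3(BJ)/def2-SVP. I hold the two members side by side. The two members are about the same in the mean share of their change in bond order that the two forming bonds have made, the share of its change in bond order that C9-C5 has made, the share of its change in bond order that C3-O4 has made and the synchronicity, all at the transition state.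

Where do they stand on the path? The transition state is central in both members.

I move to the end of the step, the rings in `CS(=O)(=O)C1=CC[C@@H](c2ccccc2Cl)OC1` and `CS(=O)(=O)C1=CC[C@@H](c2cc(F)cc(F)c2)OC1`. The reaction energy in electronic energy between the separate, relaxed molecules of the two sides at ωB97M-V/def2-TZVP//B3LYP-D3(BJ)/def2-SVP in the gas phase for the 3,5-difluorophenyl member, -28.2 kcal/mol, is higher than that for the 2-chlorophenyl member, -29.5 kcal/mol.

One last look, at the barrier pair from the level of the geometries. The barrier in electronic energy above the separated molecules at B3LYP-D3(BJ)/def2-SVP in the gas phase for the 3,5-difluorophenyl member, 13.0 kcal/mol, is higher than that for the 2-chlorophenyl member, 10.8 kcal/mol.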